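We begin with what is drawn: `COC(=O)O[C:1](=[CH2:9])[CH-:5][N+:6](C)=[CH2:2]>>COC(=O)O[C:1]1=[CH:5][N:6](C)[CH2:2][CH2:9]1`. C1 carries the methyl carbonate group through an oxygen and ends in the methylene C9. N6 carries a methyl group and a double bond to the methylene C2. Between them stands C5, with one hydrogen and the formal negative charge. The two carbons at the ends, C2 and C9, carry two hydrogens each.

As drawn, from left to right, this step is a 1,5-electrocyclisation of a C-vinyl azomethine ylide.

One new bond has to form, C2-C9, and it closes a five-membered ring of C1, C5, N6, C2 and C9. In the drawing, C5-C1 rises to a double bond, while N6-C2 and C1-C9 each drop to a single bond.

By bond order is meant the Wiberg bond order in the IAO basis, by charge the IAO charge, at B3LYP-D3(BJ)/def2-SVP.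

So what do we want to know? How far apart are C2 and C9 at the transition state? How far has each bond moved by then? What happens to the charge on the two joining carbons? How high is the climb, and where does the step end?

The optimised transition state has C2-C9 measuring 2.42 Å at the transition state, and the path ends with C2-C9 measuring 1.54 Å at the product end of the path. How far has the new bond come? The saddle point shows C2-C9 with a bond order of 0.43 at the transition state, and C2-C9 has covered 32% of the way to its product bond order. Around it stand C5-C1 with a bond order of 1.47, N6-C2 with a bond order of 1.31 and C1-C9 with a bond order of 1.41. The transition state is early, and the path has a single stage.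

Now the two joining carbons. The calculation has C2 with a charge of -0.32 e at the reactant end of the path and C2 with a charge of -0.23 e at the transition state. At the other end we find C9 with a charge of -0.38 e at the reactant end of the path and C9 with a charge of -0.37 e at the transition state.

Now the climb. Energies are given in electronic energy at ωB97X-D/def2-SVP//B3LYP-D3(BJ)/def2-SVP in the gas phase, unless something else is named, and a barrier is counted from the reactant at its lowest located minimum. The calculation gives a barrier of 9.3 kcal/mol in electronic energy above the reactant at its lowest located minimum at ωB97X-D/def2-SVP//B3LYP-D3(BJ)/def2-SVP in the gas phase. And with a continuum around the molecule? Going from the gas phase to the SMD (solvation model based on density) continuum model of acetonitrile at B3LYP-D3(BJ)/def2-SVP, in electronic energy, moves the barrier, counted from the reactant at its lowest located minimum, by 0.4 kcal/mol, which counts as about the same. Where does the step end? It closes with a reaction energy of -44.9 kcal/mol in electronic energy between the separate, relaxed molecules of the two sides at ωB97X-D/def2-SVP//B3LYP-D3(BJ)/def2-SVP in the gas phase.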